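We put the step on the board as drawn: `C[C:4](=[O:1])/[C:5](F)=[C:9](/C)[CH3:7]>>C/[C:4]([OH:1])=[C:5](\F)[C:9](C)=[CH2:7]`. The first thing the forecaster pictured was H7 travelling from C7 to O1 through a cyclic array of O1, C4, C5, C9, C7 and H7 itself. The step drawn here, read from left to right, is a [1,5] sigmatropic shift of hydrogen from a methyl group, cis to the carbonyl group, to the oxygen of an enone or enal, giving a dienol.

Let us read the left side slowly. C4 carries O1 by a double bond, holds a methyl group and is joined to C5. C5 bears the fluorine and is drawn double to C9. C9 holds two methyl groups, and one of them is C7, the carbon that gives up H7. On the right side, O1 carries the former H7 and C7 has become a methylene end. As drawn, H7-C7 breaks and H7-O1 forms. Between those two ends the drawing moves the double bonds along the chain: C4-O1 drops to a single bond, C5-C4 rises to a double bond, C9-C5 drops to a single bond and C7-C9 rises to a double bond.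

Now we follow the forecaster, who had only these drawings to go on. The forecaster argued that breaking the bond to H7 would be expensive, because the methyl carbon had no stabilising neighbour other than the alkene it would become part of. The forecaster expected the dienol to be less stable than the ketone, so the step should run uphill. It reasoned that the fluorine on C5 would slightly resist the build-up of enol character. The forecaster concluded that the uphill balance should push the barrier up. It also reasoned that a product less stable than the reactant should pull the transition state toward the dienol. It expected a late transition state, with the carbon-hydrogen bond stretched, the oxygen-hydrogen bond already short and the hydrogen past the midpoint.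

Now we turn to the calculation, and we fix our terms: the level is ωB97X-D/def2-SVP//B3LYP-D3(BJ)/def2-SVP in the gas phase, the energies are given in electronic energy and a barrier is counted from the reactant at its lowest located minimum, unless something else is named. We take the height of the climb to begin with. The calculation gives a 33.2 kcal/mol barrier at ωB97X-D/def2-SVP//B3LYP-D3(BJ)/def2-SVP in the gas phase, in electronic energy, above the reactant at its lowest located minimum. The blind forecast of 38.0 kcal/mol for the barrier in electronic energy above the reactant at its lowest located minimum at ωB97X-D/def2-SVP//B3LYP-D3(BJ)/def2-SVP in the gas phase lies 4.8 kcal/mol over the calculated value.

Past the barrier we look at where the path ends, and we write down a reaction energy of 15.9 kcal/mol at ωB97X-D/def2-SVP//B3LYP-D3(BJ)/def2-SVP in the gas phase, in electronic energy, between the reactant and the product, each at its lowest located minimum. The path has a single stage.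

With the energies on the board, we go to the geometry of the moving hydrogen, beginning on the carbon side. We write up an H7-C7 distance of 1.10 Å at the reactant end of the path and then an H7-C7 distance of 1.41 Å at the transition state. The forecast of 1.42 Å for H7-C7 is 0.01 Å longer than the calculated value and counts as a hit.

On the oxygen side the path ends with an H7-O1 distance of 0.97 Å at the product end of the path, and the optimised structure of the transition state has an H7-O1 distance of 1.23 Å at the transition state. The forecast of 1.27 Å for H7-O1 is 0.04 Å longer than the calculated value and counts as a hit.

Lengths are one ruler, and bond orders give us another. To ask how far each bond has come we need a convention for counting: charges are IAO charges and bond orders are Wiberg bond orders in the IAO basis, at B3LYP-D3(BJ)/def2-SVP. Of the bonds drawn double in the dienol, the calculation has a bond order of 1.36 for C7-C9 at the transition state and a bond order of 1.34 for C5-C4. Of the bonds drawn double in the ketone, we find a bond order of 1.35 for C9-C5 and a bond order of 1.39 for C4-O1.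

Let us also look at the three atoms that handle the hydrogen, each at both points. For H7 we write a charge of 0.16 e on H7 at the reactant end of the path and then a charge of 0.27 e on H7 at the transition state. C7 has a charge of -0.39 e on C7 at the reactant end of the path and then a charge of -0.46 e on C7 at the transition state. O1 has a charge of -0.42 e on O1 at the reactant end of the path and then a charge of -0.43 e on O1 at the transition state.

That leaves the two bonds at the moving hydrogen themselves. Their entries are a bond order of 0.44 for H7-O1 and a bond order of 0.42 for H7-C7. H7-O1 has covered 53% of the way to its product bond order, and H7-C7 has covered 57% of the way to its product bond order. On average the two forming and breaking bonds stand at 55% of their change in bond order. H7-C7 and H7-O1 are about equally far along at the transition state. The blind forecast that the transition state would be late does not hold: the transition state is central.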